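Notes to self on the cycloaddition `CC(=O)[N-:1][N+:6](C)=[CH2:8].CCC[CH:3]=[CH2:4]>>CCC[C@H:3]1[CH2:8][N:6](C)[N:1](C(C)=O)[CH2:4]1`. What the forecaster could see: the two drawn reactants, the drawn product, the list of bonds that change, the level and the medium. What it could not see: any number from the calculation. For naming, partner A is `[CH2:8]=[N+:6](C)[N-:1]C(C)=O`, which bears N1, N6 and C8, and partner B is `[CH2:4]=[CH:3]CCC`, which bears C3 and C4.

Reading the drawings only. C8 is a methylene carbon doubly bonded to N6, which carries a methyl group and the formal positive charge. N1 carries the formal negative charge and the acetyl group. In the alkene, C3 bears the propyl chain and C4 is the methylene end. C8-C3 forms and N1-C4 forms, so a ring closes. The product ring has five members. C8-N6 drops to a single bond, and C3-C4 drops to a single bond as well.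

Now the forecast, kept short. The forecaster reasoned that the acetyl group pulls density away from the nitrogen end and that this would make the dipole less reactive. It reasoned that an alkene with only an alkyl chain offers no activation, so the barrier should land in the middle range for cycloadditions of this type. The forecaster thought that counting from the preformed complex would add something on top. On geometry, the forecaster judged the carbon end of the dipole to be the softer and more reactive one, so it expected the carbon-carbon contact to be tighter than the carbon-nitrogen contact at the saddle point. The forecaster pictured both new bonds as roughly midway in their formation with a moderate release of energy, so the transition state should sit centrally on the path.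

Then the calculation, item by item. The exo saddle point was located, and the path has a single stage. Geometry comes up front. The optimised saddle point has a C8-C3 distance of 2.25 Å at the transition state. On that carbon-carbon contact, the forecast of 2.20 Å for C8-C3 was 0.05 Å too short, which counts as a hit. The other new contact shows an N1-C4 distance of 2.29 Å. The forecast of 2.35 Å for N1-C4 was 0.06 Å too long, which counts as a hit. For reference, the ring bonds end at a C8-C3 distance of 1.54 Å at the product end of the path and an N1-C4 distance of 1.47 Å.

How far along are the bonds at that point? A definition is needed here: by bond order is meant the Wiberg bond order in the IAO basis, by charge the IAO charge, at B3LYP-D3(BJ)/def2-SVP. The new bonds appear as C8-C3 with a bond order of 0.33 at the transition state and N1-C4 with a bond order of 0.28. The two former double bonds appear as C8-N6 with a bond order of 1.41 and C3-C4 with a bond order of 1.59. Averaged, the two forming bonds have made 31% of their change in bond order on average. Where this puts the saddle point on the path: the blind forecast that the transition state would be central does not hold: the transition state is early.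

Energies close these notes. Convention for what comes next: energies are given in electronic energy at M06-2X/def2-TZVP//B3LYP-D3(BJ)/def2-SVP in the gas phase, unless something else is named, and a barrier is counted from the complex of the two partners. The ring closure comes with a reaction energy of -43.4 kcal/mol in electronic energy between the minima at the two ends of the path at M06-2X/def2-TZVP//B3LYP-D3(BJ)/def2-SVP in the gas phase. A split of the climb into parts is also available, counted from the separated molecules: the 14.1 kcal/mol of electronic energy to distort partner A, the 6.3 kcal/mol of electronic energy to distort partner B and the electronic interaction energy of -13.1 kcal/mol between them add up to the barrier of 7.3 kcal/mol in electronic energy above the separated molecules at B3LYP-D3(BJ)/def2-SVP in the gas phase. Between the two partners, the electronic distortion energy of partner A at B3LYP-D3(BJ)/def2-SVP in the gas phase, 14.1 kcal/mol, is larger than that of partner B, 6.3 kcal/mol. A check on the medium: going from the gas phase to the SMD (solvation model based on density) continuum model of acetonitrile at B3LYP-D3(BJ)/def2-SVP, in electronic energy, raises the barrier, counted from the separated molecules, by 1.2 kcal/mol. Finally the height that was asked for, for which the calculation gives a 12.7 kcal/mol barrier in electronic energy above the complex of the two partners at M06-2X/def2-TZVP//B3LYP-D3(BJ)/def2-SVP in the gas phase. Set against that number, the blind forecast of 19.0 kcal/mol for the barrier in electronic energy above the complex of the two partners at M06-2X/def2-TZVP//B3LYP-D3(BJ)/def2-SVP in the gas phase was 6.3 kcal/mol too high.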